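`CS[C:7](=[S:4])[O:3][C:2](C)(CC(=O)C(F)(F)F)[CH3:1]`

We begin with a ring of six atoms, the reacting atoms at the saddle point: H1, S4, C7, O3, C2 and C1. Let us put the step on the board as drawn: `CS[C:7](=[S:4])[O:3][C:2](C)(CC(=O)C(F)(F)F)[CH3:1]>>CS[C:7]([SH:4])=[O:3].C[C:2](CC(=O)C(F)(F)F)=[CH2:1]`.

Reading the left side, C7 carries S4 as a double bond, a sulfur with a methyl group on it, and O3. O3 links C7 to C2. C2 bears a methyl group, the chain that ends in the ketone with its trifluoromethyl group, and C1, and H1 is bonded to C1. Around the ring, H1-S4 forms, H1-C1 breaks and C2-O3 breaks. On the right side, C1-C2 rises to a double bond, O3-C7 rises to a double bond and C7-S4 drops to a single bond.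

As drawn, from left to right, this step is a Chugaev elimination.

Our saddle point and the minima on both sides are optimised at B3LYP-D3(BJ)/def2-SVP, and every other level is a single point on those structures. How high is the barrier at each level? How far does the number differ from one level to another? Here the level is B3LYP-D3(BJ)/def2-SVP in the gas phase, energies are told in electronic energy and a barrier is measured from the reactant at its lowest located minimum, save where something else is named. At the level of the structures, the step has a 28.4 kcal/mol barrier above the reactant at its lowest located minimum, in electronic energy at B3LYP-D3(BJ)/def2-SVP in the gas phase.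

Now the single points. We change the functional and keep the basis set, and the calculation gives a 31.7 kcal/mol barrier above the reactant at its lowest located minimum, in electronic energy at PBE0-D3(BJ)/def2-SVP//B3LYP-D3(BJ)/def2-SVP in the gas phase. Then we keep that functional and change the basis set, which brings a 32.2 kcal/mol barrier above the reactant at its lowest located minimum, in electronic energy at PBE0-D3(BJ)/def2-TZVP//B3LYP-D3(BJ)/def2-SVP in the gas phase. The remaining level has its own functional and its own basis set, and there the step has a 32.9 kcal/mol barrier above the reactant at its lowest located minimum, in electronic energy at ωB97X-D/6-311+G(d,p)//B3LYP-D3(BJ)/def2-SVP in the gas phase.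

What separates the two sides of the step? We start with a reaction energy of 15.0 kcal/mol between the separate, relaxed molecules of the two sides, in electronic energy at B3LYP-D3(BJ)/def2-SVP in the gas phase. Next comes a reaction energy of 18.8 kcal/mol between the separate, relaxed molecules of the two sides, in electronic energy at PBE0-D3(BJ)/def2-SVP//B3LYP-D3(BJ)/def2-SVP in the gas phase. The following single point brings a reaction energy of 13.6 kcal/mol between the separate, relaxed molecules of the two sides, in electronic energy at PBE0-D3(BJ)/def2-TZVP//B3LYP-D3(BJ)/def2-SVP in the gas phase. The remaining one brings a reaction energy of 11.2 kcal/mol between the separate, relaxed molecules of the two sides, in electronic energy at ωB97X-D/6-311+G(d,p)//B3LYP-D3(BJ)/def2-SVP in the gas phase.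

Back to the saddle point, and to how far each barrier stands from the one at the level of the structures. Going from B3LYP-D3(BJ)/def2-SVP to PBE0-D3(BJ)/def2-SVP//B3LYP-D3(BJ)/def2-SVP, in electronic energy in the gas phase, raises the barrier, counted from the reactant at its lowest located minimum, by 3.3 kcal/mol. In the same way, going from B3LYP-D3(BJ)/def2-SVP to PBE0-D3(BJ)/def2-TZVP//B3LYP-D3(BJ)/def2-SVP, in electronic energy in the gas phase, raises the barrier, counted from the reactant at its lowest located minimum, by 3.8 kcal/mol. Finally, going from B3LYP-D3(BJ)/def2-SVP to ωB97X-D/6-311+G(d,p)//B3LYP-D3(BJ)/def2-SVP, in electronic energy in the gas phase, raises the barrier, counted from the reactant at its lowest located minimum, by 4.5 kcal/mol.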